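Let us put both partners on the board and read off what sits where. The first is `[CH:1]#[N+:2][CH2-:9]`: three heavy atoms in a row, with N2 in the middle carrying the formal positive charge, the terminal methylene carbon C9 carrying the formal negative charge, and C1 at the other end bearing a single hydrogen. The second is `C/[CH:8]=[CH:7]/Sc1ccccc1`: an alkene whose C8 carries a methyl group and whose C7 carries a sulfur atom, and that sulfur in turn holds a phenyl ring. The methyl group and the sulfur group stand on opposite sides of the double bond as drawn.

Now the product, `C[C@H:8]1[CH2:9][N:2]=[CH:1][C@@H:7]1Sc1ccccc1`. We trace the ring: C8 to C9, C9 to N2, N2 to C1, C1 to C7, C7 back to C8, so it is a five-membered ring. Two of those links are absent in the starting materials. C1-C7 forms, and C9-C8 forms. The C7-C8 link, drawn double in the alkene, drops to a single bond in the ring, and the C1-N2 link drops from a triple to a double bond. The methyl group stays on C8 and the sulfur group stays on C7, and both carbons become stereocentres.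

What do we want to know? Where do the atoms of the two new bonds stand at the start of the stretch where the bonds change? Where on that stretch does the transition state lie? How far have C1-C7 and C9-C8 each come there? And how high is the barrier?

We settle our conventions. For the energies, the level is B3LYP-D3(BJ)/def2-SVP in the gas phase and the energies are given in electronic energy, unless something else is named; a barrier is counted from the complex of the two partners. For the bonds, by bond order is meant the Wiberg bond order in the IAO basis.

We walk in from the reactant end and look at the two pairs of carbons that are to be joined. In the calculation, 3% into the stretch of the path in which the bonds change, the electronic energy at B3LYP-D3(BJ)/def2-SVP in the gas phase stands at 8.6 kcal/mol above the complex of the two partners; C1-C7 is 2.77 Å long (bond order 0.06), C9-C8 is 2.81 Å long (0.06).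

Next we look for the top of the profile, and again at the same two distances and their bond orders. On the question of location, the transition state lies at 36% of the stretch of the path in which the bonds change. Along the computed path, 36% into the stretch of the path in which the bonds change, the electronic energy at B3LYP-D3(BJ)/def2-SVP in the gas phase stands at 12.8 kcal/mol above the complex of the two partners; C1-C7 is 2.43 Å long (bond order 0.23), C9-C8 is 2.41 Å long (0.26).

How do the two new bonds compare at that point? By their bond orders, C9-C8 and C1-C7 are about equally far along at the transition state. As for the character of the saddle point, judged by how far the bond changes have come, the transition state is early.

Does anything interrupt the way from there to the ring? According to the computed profile, the path runs in one stage.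

That leaves the height. The path's own top corresponds to a barrier of 12.8 kcal/mol in electronic energy above the complex of the two partners at B3LYP-D3(BJ)/def2-SVP in the gas phase. Beside it the calculation sets a barrier of 13.6 kcal/mol in electronic energy above the complex of the two partners at ωB97M-V/def2-TZVP//B3LYP-D3(BJ)/def2-SVP in the gas phase.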